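`COC(=O)[C:2](C(C)=O)=[N+:7]=[N-:1].C[C:6]#[C:9]Br`

C2 carries an ester group and an acetyl group, and it is bonded to N7, which in turn is bonded to the end nitrogen N1. In the other molecule, C6 carries a methyl group and C9 carries a bromine, and these two carbons share a triple bond. What else can the drawing vouch for?

As drawn, from left to right, this step is a 1,3-dipolar cycloaddition of a diazo compound to an alkyne.

Partner A is `COC(=O)[C:2](=[N+:7]=[N-:1])C(C)=O`, which bears N1, C2 and N7, and partner B is `C[C:6]#[C:9]Br`, which bears C6 and C9. Two bonds form, C2-C9 and N1-C6, so a ring of five atoms closes. C2-N7 drops to a single bond, and C9-C6 goes from a triple to a double bond.

What might these groups do to the cost of the step? The forecaster reasoned that the ester and acetyl groups would drain electron density from C2 and leave a sluggish dipole. It also reasoned that the methyl group and the bromine would polarise the triple bond only weakly. The forecaster judged that both points would push the barrier up.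

And how evenly should the two new bonds form? The forecaster expected C2-C9 to be further along than N1-C6. It reasoned that C2 would keep some carbanion character. It thought that the bromine would make C9 the more electrophilic end of the alkyne. It expected N1-C6 to be the longer bond at the transition state.

Only a computed geometry can test any of this, so the first thing to establish is what the saddle point looks like. The optimised structure has a single imaginary frequency of 441i cm-1 and lengths of 2.30 Å for C2-C9 and 2.18 Å for N1-C6 at the transition state.

The forecast of 2.25 Å for C2-C9 came out 0.05 Å too short, which counts as a hit. Turning to N1-C6, the forecast of 2.45 Å for N1-C6 came out 0.27 Å too long.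

Lengths need a yardstick. For scale, the path ends with C2-C9 measuring 1.49 Å at the product end of the path and N1-C6 measuring 1.42 Å.

How far has each bond come by a measure of bonding itself? For this question, the bond orders are of Wiberg's kind, in the IAO basis and the charges are IAO charges, at B3LYP-D3(BJ)/def2-SVP. C2-C9 stands at 27% of its change in bond order at the transition state, and N1-C6 stands at 28% of its change in bond order. The blind forecast that C2-C9 would be further along than N1-C6 at the transition state does not hold: at the transition state, N1-C6 and C2-C9 are about equally far along.

Is that a snapshot of one point, or does it describe the whole path? Along the path C2-C9 and N1-C6 change together, and the path has a single stage.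

Where, then, does this point lie between reactants and product? On average the two forming bonds stand at 27% of their change in bond order at the transition state, and the transition state is early.

Which partner gives electrons on the way there? Partner A has given up 0.04 e of charge at the transition state, and partner B has taken up 0.04 e of charge at the transition state. And the frontier orbitals? The gap from the HOMO of partner A to the LUMO of partner B at B3LYP-D3(BJ)/def2-SVP, 7.5 eV, is larger than the gap from the HOMO of partner B to the LUMO of partner A at B3LYP-D3(BJ)/def2-SVP, 4.5 eV.

Now the question of cost, which needs a stated convention: energies are given in electronic energy at ωB97M-V/def2-TZVP//B3LYP-D3(BJ)/def2-SVP in the gas phase, unless something else is named, and a barrier is counted from the separated molecules. The climb comes out as a barrier of 27.2 kcal/mol in electronic energy above the separated molecules at ωB97M-V/def2-TZVP//B3LYP-D3(BJ)/def2-SVP in the gas phase.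

The blind forecast of 23.0 kcal/mol for the barrier in electronic energy above the separated molecules at ωB97M-V/def2-TZVP//B3LYP-D3(BJ)/def2-SVP in the gas phase came out 4.2 kcal/mol too low.

What does it take to bend each partner into shape, and what is won back once they interact? The 26.2 kcal/mol of electronic energy to distort partner A, the 14.3 kcal/mol of electronic energy to distort partner B and the electronic interaction energy of -18.8 kcal/mol between them add up to the barrier of 21.7 kcal/mol in electronic energy above the separated molecules at B3LYP-D3(BJ)/def2-SVP in the gas phase.

Where does the step end? It ends with a -42.9 kcal/mol reaction energy in electronic energy between the separate, relaxed molecules of the two sides at ωB97M-V/def2-TZVP//B3LYP-D3(BJ)/def2-SVP in the gas phase.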